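Student: How high is the barrier for `C=[C:4]([OH:6])[C:7](C)(N)[O:9]C>>C=[C:4]([O:9]C)[C:7](C)(N)[OH:6]`, and what does its transition state look like?

Tutor: Let us begin with what a forecaster could see and what it could not. It had the two structures and the list of bonds that change. It had no number from the calculation. So read the drawing as it did. C4 carries the methylene double bond and the hydroxyl oxygen O6, and C4 is joined to C7. C7 carries a methyl group, an amino group and the methoxy oxygen O9. The C7-O6 bond forms and the C4-O9 bond forms, while the C7-O9 bond breaks and the C4-O6 bond breaks. Two bonds form and two break, and the two oxygens trade carbons. At the transition state the reacting atoms C4, O6, C7 and O9 form a ring of four atoms.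

From there the forecaster built its case. The forecaster pictured a double shift across the link between the two carbons, with each oxygen partly bonded to both. The forecaster reasoned that stretching two carbon-oxygen bonds at once should be very costly. It expected the enol double bond and the nitrogen lone pair to trim that cost somewhat, but it judged that the four-centre geometry would still set the price. The forecaster inferred a figure for the barrier from that balance. The forecaster reasoned that the two ends should be closely balanced in energy, so it expected a central transition state. It expected C7-O6 and C7-O9 to stand at like distances in that geometry, and it expected C7-O9 to be slightly longer, with the methoxy group a little farther out than the hydroxyl group.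

Now let us go through the optimised structure carbon by carbon, starting with the methoxy oxygen on C7. The reactant has a C7-O9 distance of 1.44 Å at the reactant end of the path, and the saddle point has a C7-O9 distance of 2.13 Å at the transition state. The forecast of 1.99 Å for C7-O9 is 0.14 Å shorter than the calculated value and counts as a hit. Stay on C7 and turn to the incoming oxygen. The product has a C7-O6 distance of 1.43 Å at the product end of the path, and the saddle point has a C7-O6 distance of 2.06 Å at the transition state. The forecast of 1.93 Å for C7-O6 is 0.13 Å shorter than the calculated value and counts as a hit. Across the ring, on C4, the saddle point shows a C4-O6 distance of 1.91 Å beside a C4-O9 distance of 1.93 Å.

Distances alone leave open how far each bond has come, so we need a second measure. The charges are IAO charges and the bond orders are of Wiberg's kind, in the IAO basis, at B3LYP-D3(BJ)/def2-SVP. The two old bonds show C7-O9 with a bond order of 0.19 at the transition state and C4-O6 with a bond order of 0.40. The two new bonds show C7-O6 with a bond order of 0.23 and C4-O9 with a bond order of 0.37. Put as progress, C7-O9 has made 82% of its change in bond order, and C4-O6 has made 65% of its change in bond order. On the new bonds, C7-O6 has made 24% of its change in bond order, and C4-O9 has made 34% of its change in bond order. Along the path C7-O6 lags behind C7-O9, and along the path C4-O6 changes before C7-O6. The oxygens carry charge as well: O6 begins with a charge of -0.46 e on O6 at the reactant end of the path and reaches a charge of -0.71 e on O6 at the transition state. O9 begins with a charge of -0.41 e on O9 at the reactant end of the path and reaches a charge of -0.57 e on O9 at the transition state. The calculation also gives a synchronicity of 0.72 at the transition state. Along the path the bonds change in one stage. On average the four forming and breaking bonds stand at 51% of their change in bond order at the transition state. The blind forecast that the transition state would be central holds: the saddle point is central.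

That leaves your question about the height. The level is ωB97M-V/def2-TZVP//B3LYP-D3(BJ)/def2-SVP in the gas phase and the energies are given in electronic energy, unless something else is named; a barrier is counted from the minimum at the reactant end of the path. Next comes a 1.3 kcal/mol reaction energy in electronic energy between the minima at the two ends of the path at ωB97M-V/def2-TZVP//B3LYP-D3(BJ)/def2-SVP in the gas phase. The climb itself comes to a barrier of 95.2 kcal/mol in electronic energy above the minimum at the reactant end of the path at ωB97M-V/def2-TZVP//B3LYP-D3(BJ)/def2-SVP in the gas phase. The blind forecast of 48.0 kcal/mol for the barrier in electronic energy above the minimum at the reactant end of the path at ωB97M-V/def2-TZVP//B3LYP-D3(BJ)/def2-SVP in the gas phase lies 47.2 kcal/mol under the calculated value.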